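In `C[C:1]([CH3:2])([OH:7])NC(C)(C)[CH:8]=[O:4]` the carbon C1 bears a hydroxyl group, O7-H7, two methyl groups, one of them C2, and the nitrogen. That nitrogen leads on to a quaternary carbon with two methyl groups of its own, and this carbon holds the aldehyde group, C8 with its oxygen O4. The two reacting ends are thus parts of one molecule, joined through the nitrogen and the quaternary carbon.

Which bonds have to change to reach `C[C:1](=[O:7])NC(C)(C)[CH:8]([CH3:2])[OH:4]`? The methyl carbon C2 leaves C1 and arrives at C8: C1-C2 breaks and C2-C8 forms. The hydrogen H7 crosses from one oxygen to the other: O7-H7 breaks and O4-H7 forms. C1-O7 rises to a double bond, which leaves an amide at C1, and C8-O4 drops to a single bond, which leaves a secondary alcohol at C8. With labels the step is `CC(C)(N[C:1](C)([OH:7])[CH3:2])[CH:8]=[O:4]>>CC(C)(N[C:1](C)=[O:7])[CH:8]([OH:4])[CH3:2]`.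

What shape does the saddle point take? There the reacting atoms form a ring of six atoms. This saddle point and the minima on both sides of it were optimised at B3LYP-D3(BJ)/def2-SVP, in the gas phase; any other level enters as a single point on those structures.

How high is the barrier of a methyl shift coupled to a hydrogen shift, and how far does the number depend on the level that is named with it? A convention comes before the energies: barriers are counted from the minimum at the reactant end of the path; unless something else is named they are given in electronic energy, in the gas phase, at B3LYP-D3(BJ)/def2-SVP.

With that settled, the barrier in electronic energy above the minimum at the reactant end of the path in the gas phase, always with the saddle point and the minima on both sides as optimised at B3LYP-D3(BJ)/def2-SVP, comes to 53.3 kcal/mol at B3LYP-D3(BJ)/def2-SVP, 55.1 kcal/mol at B3LYP/def2-SVP and 59.9 kcal/mol at ωB97M-V/def2-TZVP.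

What does the step give back once the amide and the alcohol are made? At the geometry's own level the calculation finds a reaction energy in electronic energy between the minima at the two ends of the path at B3LYP-D3(BJ)/def2-SVP in the gas phase that comes to -25.3 kcal/mol. The single points yield a reaction energy in electronic energy between the minima at the two ends of the path at B3LYP/def2-SVP//B3LYP-D3(BJ)/def2-SVP in the gas phase that comes to -25.6 kcal/mol. The third value is a reaction energy in electronic energy between the minima at the two ends of the path at ωB97M-V/def2-TZVP//B3LYP-D3(BJ)/def2-SVP in the gas phase that comes to -23.2 kcal/mol.

What remains is the distance of each single-point barrier from that of the geometry's own level. For the first of them, in electronic energy in the gas phase, the change from B3LYP-D3(BJ)/def2-SVP to B3LYP/def2-SVP//B3LYP-D3(BJ)/def2-SVP raises the barrier, counted from the minimum at the reactant end of the path, by 1.8 kcal/mol. For the second, in electronic energy in the gas phase, the change from B3LYP-D3(BJ)/def2-SVP to ωB97M-V/def2-TZVP//B3LYP-D3(BJ)/def2-SVP raises the barrier, counted from the minimum at the reactant end of the path, by 6.6 kcal/mol.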